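`CN1C[CH:5]=[C:7](N)[N:8]=[C:2]1N`

The bonds to make and to change are C2-C5, C7-C5, C7-N8 and C2-N8, in `CN1C[CH:5]=[C:7](N)[N:8]=[C:2]1N>>CN1C[CH:5]2[C:2]1(N)[N:8]=[C:7]2N`. A carbon-carbon bond forms, a carbon-nitrogen single bond becomes a double bond, a carbon-carbon double bond becomes a single bond and a carbon-nitrogen double bond becomes a single bond: this step and the other members of its class, steps that start from one molecule, taken from a public data set and computed anew, share this pattern of bonds. Membership goes by the changing bonds and by which of them share an atom, not by what else the molecule bears; the largest member has 10 non-hydrogen atoms.

The reactant is a single six-membered ring of four carbons and two nitrogens. Its unlabelled ring nitrogen carries a methyl group and is bonded to C2 and to a methylene carbon. C2 bears an amino group and has a double bond to N8. N8 is bonded to C7, which bears a second amino group and has a double bond to C5. C5 carries one hydrogen and is bonded to the methylene carbon, which places it opposite C2 across the ring. C2-C5 forms across that ring, C7-C5 drops to a single bond, C7-N8 rises to a double bond and C2-N8 drops to a single bond. The product has two four-membered rings sharing the new C2-C5 bond: one holds the methylated nitrogen and the methylene carbon, the other holds N8 and C7. C2 now bears its amino group and has four bonds to non-hydrogen atoms, C5 keeps its hydrogen and has three carbon neighbours, and C7 bears its amino group beside the double bond to N8.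

Both barriers are electronic energies in the gas phase, counted from the minimum at the reactant end of the path, on geometries from B3LYP-D3(BJ)/def2-SVP. This step's barrier reads 55.5 kcal/mol at B3LYP-D3(BJ)/def2-SVP and 52.2 kcal/mol at ωB97M-V/def2-TZVP, a move by -3.3 kcal/mol. The 289 steps of its class computed alike show -0.8 kcal/mol in the median for that change, eight of ten between -3.4 kcal/mol and +0.7 kcal/mol: this step lies inside that span. The class's median move, -0.8 kcal/mol, is smaller than the allowance, so it is the allowance that counts; for a next step of this class computed alike, add the class's median to its barrier at B3LYP-D3(BJ)/def2-SVP and allow 2.6 kcal/mol either way for the barrier at ωB97M-V/def2-TZVP: it held in eight of ten or more of these steps. With nothing added this step's barriers at B3LYP-D3(BJ)/def2-SVP and at ωB97M-V/def2-TZVP lie 3.3 kcal/mol apart; the class's median added gives a sum of 54.7 kcal/mol, 2.5 kcal/mol away: within the allowance. The 289 steps counted include this step.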